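The bonds to make and break come first, and this drawing shows them: `C[C:2](=[CH2:5])[CH-:7][N+:9](c1cc(F)cc(F)c1)=[CH2:1]>>C[C:2]1=[CH:7][N:9](c2cc(F)cc(F)c2)[CH2:1][CH2:5]1`. For everything below, the bond orders are of Wiberg's kind, in the IAO basis and the charges are IAO charges. One new bond has to be made, C1-C5, and it joins the methylene carbon on N9 to the methylene carbon on C2. C5 is the end of the carbon-carbon double bond on C2, and C1 is the end of the carbon-nitrogen double bond on N9. Read along the chain, the atoms run C5, C2, C7, N9, C1, so the two ends of that chain are the atoms that meet. No bond has to be broken outright. The other changes are changes of drawn bond order. N9-C1 drops to a single bond. C2-C5 drops to a single bond. C7-C2 rises to a double bond. On the left, N9 bears a formal positive charge and C7 a formal negative one; on the right, neither atom bears a formal charge. A chain with two formal charges goes in, and a ring with none comes out. That ring has five members, one of them nitrogen. The aryl group with its two fluorines stays on N9 and the methyl group stays on C2. C7 carries one hydrogen on both sides of the arrow.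

The step drawn here, read from left to right, is a 1,5-electrocyclisation of a C-vinyl azomethine ylide.

Energies come in now. Read every energy as electronic energy at B3LYP-D3(BJ)/def2-SVP in the gas phase unless the sentence names something else, and every barrier as measured from the minimum at the reactant end of the path. How high is the barrier for closing C1-C5? The calculation gives a barrier above the minimum at the reactant end of the path, in electronic energy at B3LYP-D3(BJ)/def2-SVP in the gas phase that comes to 7.4 kcal/mol, beside a barrier above the minimum at the reactant end of the path, in electronic energy at ωB97M-V/def2-TZVP//B3LYP-D3(BJ)/def2-SVP in the gas phase that comes to 7.5 kcal/mol. Along the path the bonds change in one stage. Where on the path does the transition state lie? The transition state comes at 37% of the stretch of the path in which the bonds change. And how far has the bond change come there? Judged by how far the bond change has come at the transition state, 29% (under 40% early, over 60% late), the transition state is early; the per cent of the stretch says where it lies on the way, which is another measure.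

The atoms to watch from here are C1 and C5. Once 50% of the stretch of the path in which the bonds change lies behind, the electronic energy at B3LYP-D3(BJ)/def2-SVP in the gas phase has come to 5.7 kcal/mol above the minimum at the reactant end of the path; C1-C5 measures 2.37 Å (bond order 0.57). At what point of the stretch does C1-C5 reach the middle of its change? C1-C5 reaches half of its change at 52% of the stretch of the path in which the bonds change. What do the length and order of C1-C5 come to at the close of the stretch? Once 100% of the stretch of the path in which the bonds change lies behind, the electronic energy at B3LYP-D3(BJ)/def2-SVP in the gas phase has come to 31.6 kcal/mol below the minimum at the reactant end of the path; C1-C5 measures 1.72 Å (bond order 0.96). The point at 100% of that stretch is not the path's end: its energy stands 17.0 kcal/mol above the minimum at the product end of the path. The step comes out with a -48.6 kcal/mol reaction energy between the minima at the two ends of the path, in electronic energy at B3LYP-D3(BJ)/def2-SVP in the gas phase.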